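`C[Si](C)(C)/[CH:8]=[CH:4]/[CH:9]=[CH2:5].FC(F)[CH:6]=[O:3]`

Notes to self, groups first. The trimethylsilyl group sits on C8, one end of the diene chain, and the difluoromethyl group sits on C6, the carbonyl carbon of the aldehyde, while C5 at the other end of the chain is a bare methylene. The step as drawn: `C[Si](C)(C)/[CH:8]=[CH:4]/[CH:9]=[CH2:5].FC(F)[CH:6]=[O:3]>>C[Si](C)(C)[C@@H:8]1[CH:4]=[CH:9][CH2:5][O:3][C@@H:6]1C(F)F`. As drawn, from left to right, this step is a hetero-Diels-Alder reaction of a diene with a heterodienophile. C8-C6 and C5-O3 form. C8-C4 and C9-C5 drop to single bonds, C4-C9 rises to a double bond, and C6-O3 drops to a single bond. The product is a six-membered ring with one oxygen in it.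

From the structures alone, what should the climb look like? The forecaster reasoned that the difluoromethyl group pulls electron density out of the carbonyl and makes C6 a better acceptor. The silyl group on C8 would act as a mild donor at that end of the diene. The forecaster expected a barrier close to that of an ordinary uncatalysed reaction of this kind. The forecaster argued that trading the strong carbonyl pi bond and a second pi bond for two sigma bonds leaves the step moderately exothermic. It should run downhill by less than an all-carbon case would.

Now the height of the climb. Energies are given in electronic energy at ωB97M-V/def2-TZVP//B3LYP-D3(BJ)/def2-SVP in the gas phase and a barrier is counted from the separated molecules, unless something else is named. At the transition state the reacting atoms form a ring of six atoms, in the endo form with the difluoromethyl group as reference. The calculation arrives at a barrier of 19.5 kcal/mol in electronic energy above the separated molecules at ωB97M-V/def2-TZVP//B3LYP-D3(BJ)/def2-SVP in the gas phase. The blind forecast of 23.0 kcal/mol for the barrier in electronic energy above the separated molecules at ωB97M-V/def2-TZVP//B3LYP-D3(BJ)/def2-SVP in the gas phase proved 3.5 kcal/mol too high.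

That count starts from the separated molecules. The other zero is the complex of the two partners. From there the saddle point carries a barrier of 21.8 kcal/mol in electronic energy above the complex of the two partners at ωB97M-V/def2-TZVP//B3LYP-D3(BJ)/def2-SVP in the gas phase. Now compare the two zeros where the geometries were optimised. Counted from the complex of the two partners the barrier in electronic energy at B3LYP-D3(BJ)/def2-SVP in the gas phase is 5.7 kcal/mol higher than counted from the separated molecules. The depth of the complex is no sharp number here: in a double-zeta basis close partners borrow each other's basis functions, and that lowers both the complex and the transition state by a few kcal/mol against the separated molecules.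

Next, the method, with the structures left alone. With the saddle point and the minima on both sides kept as optimised at B3LYP-D3(BJ)/def2-SVP, the barrier in electronic energy above the separated molecules in the gas phase comes to 12.1 kcal/mol at B3LYP-D3(BJ)/def2-SVP, 21.9 kcal/mol at B3LYP/6-31G(d), 18.2 kcal/mol at B3LYP-D3(BJ)/def2-TZVP, 10.4 kcal/mol at PBE0-D3(BJ)/def2-SVP and 19.5 kcal/mol at ωB97M-V/def2-TZVP. Each of these has its own offset. With B3LYP-D3(BJ)/def2-SVP as the reference, B3LYP/6-31G(d)//B3LYP-D3(BJ)/def2-SVP gives a barrier, counted from the separated molecules, that is 9.8 kcal/mol higher, in electronic energy in the gas phase. Next in line, with B3LYP-D3(BJ)/def2-SVP as the reference, B3LYP-D3(BJ)/def2-TZVP//B3LYP-D3(BJ)/def2-SVP gives a barrier, counted from the separated molecules, that is 6.1 kcal/mol higher, in electronic energy in the gas phase. And for the third, with B3LYP-D3(BJ)/def2-SVP as the reference, PBE0-D3(BJ)/def2-SVP//B3LYP-D3(BJ)/def2-SVP gives a barrier, counted from the separated molecules, that is 1.7 kcal/mol lower, in electronic energy in the gas phase.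

Swapping the medium comes at the end of this list. At B3LYP-D3(BJ)/def2-SVP, in electronic energy, a conductor-like polarizable continuum model of acetonitrile in place of the gas phase moves the barrier, counted from the separated molecules, by 0.2 kcal/mol: the two values count as about the same, and at B3LYP-D3(BJ)/def2-SVP, in electronic energy, the SMD (solvation model based on density) continuum model of acetonitrile in place of the gas phase moves the barrier, counted from the separated molecules, by 0.1 kcal/mol: the two values count as about the same. For the other solvent, at B3LYP-D3(BJ)/def2-SVP, in electronic energy, a conductor-like polarizable continuum model of toluene in place of the gas phase moves the barrier, counted from the separated molecules, by 0.2 kcal/mol: the two values count as about the same, and at B3LYP-D3(BJ)/def2-SVP, in electronic energy, the SMD (solvation model based on density) continuum model of toluene in place of the gas phase moves the barrier, counted from the separated molecules, by 0.2 kcal/mol: the two values count as about the same.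

Now where the step leads. The path ends on a -27.3 kcal/mol reaction energy in electronic energy between the minima at the two ends of the path at ωB97M-V/def2-TZVP//B3LYP-D3(BJ)/def2-SVP in the gas phase. The geometries' own method reports a -25.5 kcal/mol reaction energy in electronic energy between the minima at the two ends of the path at B3LYP-D3(BJ)/def2-SVP in the gas phase. The separate molecules come with a -31.8 kcal/mol reaction energy in electronic energy between the separate, relaxed molecules of the two sides at ωB97M-V/def2-TZVP//B3LYP-D3(BJ)/def2-SVP in the gas phase. The blind forecast of -22.0 kcal/mol for the reaction energy in electronic energy between the separate, relaxed molecules of the two sides at ωB97M-V/def2-TZVP//B3LYP-D3(BJ)/def2-SVP in the gas phase proved 9.8 kcal/mol too high.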